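`CC(=O)c1ccc([C@H:7]2[CH2:1][C:6](C(F)(F)F)=[N:8]2)cc1`

A: Start with the four-membered ring as drawn. C7 carries a hydrogen and a benzene ring whose para position holds an acetyl group. C6 carries the trifluoromethyl group and is double-bonded to N8. C1 is a methylene group joined to both C6 and C7. The reaction as drawn is `CC(=O)c1ccc([C@H:7]2[CH2:1][C:6](C(F)(F)F)=[N:8]2)cc1>>CC(=O)c1ccc(/[CH:7]=[N:8]\[C:6](C(F)(F)F)=[CH2:1])cc1`.

B: The aryl ring then sits on one end of the bond that has to go, and the trifluoromethyl group sits next to the other end?

A: Yes. C7 is one end of C1-C7, and C6 is the neighbour of C1. 

A: The step drawn here, read from left to right, is a four-electron ring opening of a 1-azetine.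

B: Which bonds change on the way across?

A: C1-C7 breaks. C1-C6 rises to a double bond. N8-C7 rises to a double bond. C6-N8 drops to a single bond. The product is an open chain, with the aryl ring on C7 and the trifluoromethyl group on C6.

B: That leaves the open questions. What length does C1-C7 reach at the transition state? Is there an intermediate on the way? How high is the barrier, and where does the step end?

A: Take the stretch of that ring bond. The optimised structures have C1-C7 measuring 1.57 Å at the reactant end of the path and C1-C7 measuring 2.15 Å at the transition state. For the bonding, by bond order is meant the Wiberg bond order in the IAO basis, by charge the IAO charge, at B3LYP-D3(BJ)/def2-SVP.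

B: Then what do the bond orders say about the breaking bond and its neighbours?

A: The calculation places C1-C7 with a bond order of 0.52 at the transition state. C1-C7 stands at 48% of its change in bond order. The optimised structure also has C1-C6 with a bond order of 1.30, N8-C7 with a bond order of 1.29 and C6-N8 with a bond order of 1.58.

B: Does charge move between the two ends of the breaking bond?

A: The two atoms start with a charge of -0.29 e on C1 at the reactant end of the path and a charge of 0.02 e on C7. The next pair is a charge of -0.33 e on C1 at the transition state and a charge of 0.07 e on C7.

B: Where between reactant and product does the saddle point lie?

A: The transition state is central.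

B: And the intermediate?

A: The path has a single stage.

B: Now the energies. How high is the climb, and how does it depend on the functional and basis set?

A: First the convention: what follows is electronic energy at ωB97M-V/def2-TZVP on geometries from B3LYP-D3(BJ)/def2-SVP in the gas phase wherever nothing else is named, with each barrier counted from the minimum at the reactant end of the path. In the calculation, keeping the structures of the saddle point and of the minima on both sides as B3LYP-D3(BJ)/def2-SVP gave them, the barrier in electronic energy above the minimum at the reactant end of the path in the gas phase is 33.4 kcal/mol at B3LYP-D3(BJ)/def2-SVP, 33.6 kcal/mol at B3LYP-D3(BJ)/6-31G(d), 38.6 kcal/mol at M06-2X/6-31G(d), 38.2 kcal/mol at M06-2X/def2-TZVP and 39.0 kcal/mol at ωB97M-V/def2-TZVP.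

B: Where does the step end?

A: The step ends with a -2.9 kcal/mol reaction energy in electronic energy between the minima at the two ends of the path at ωB97M-V/def2-TZVP//B3LYP-D3(BJ)/def2-SVP in the gas phase.

B: What does a continuum model around the molecule do to the barrier?

A: Going from the gas phase to a conductor-like polarizable continuum model of acetonitrile at B3LYP-D3(BJ)/def2-SVP, in electronic energy, moves the barrier, counted from the reactant at its lowest located minimum, by 0.1 kcal/mol, which counts as about the same. Going from the gas phase to the SMD (solvation model based on density) continuum model of acetonitrile at B3LYP-D3(BJ)/def2-SVP, in electronic energy, raises the barrier, counted from the reactant at its lowest located minimum, by 1.1 kcal/mol.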